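`C[C:7]([O:1][CH2:2][C:8](c1ccccc1Cl)=[CH2:9])=[S:6]`

How far along its path does the saddle point of this rearrangement lie, how does that go with the reaction energy, and does this step go with its class?

The ring of atoms in which the bonds change runs through O1, C2, C8, C9, S6 and C7 and closes at O1: at the saddle point these reacting atoms form a ring of six atoms. Written out with its labels, the reaction is `C[C:7]([O:1][CH2:2][C:8](c1ccccc1Cl)=[CH2:9])=[S:6]>>C[C:7](=[O:1])[S:6][CH2:9][C:8](c1ccccc1Cl)=[CH2:2]`. The reactant is `C=C(COC(C)=S)c1ccccc1Cl` and the product is `C=C(CSC(C)=O)c1ccccc1Cl`. As drawn, from left to right, this step is a concerted [3,3] rearrangement of an O-allylic thiono compound to the S-allylic thiolo compound.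

Take the reactant from C7 outward. C7 carries a methyl group, a double bond to S6 and a single bond to O1. O1 is bonded to the methylene carbon C2, C2 is bonded to C8, and C8 is joined by a double bond to the terminal methylene carbon C9. S6 and C9 stand at the two ends of this chain, and the reactant has no bond between them.

Now the changes between the two drawn structures. S6-C9 forms and O1-C2 breaks, a count of one bond formed and one broken. Around C7, the bond C7-O1 rises to a double bond and S6-C7 drops to a single bond. Around C8, the bond C2-C8 rises to a double bond and C8-C9 drops to a single bond. The product therefore has C7 doubly bonded to O1 and singly bonded to S6. S6 is bonded to the methylene carbon C9, C9 is bonded to C8, and C8 is joined by a double bond to the terminal methylene carbon C2. C2 and C9 have exchanged their roles.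

Next, the groups at the reacting atoms. C8, the middle carbon of the allylic unit, bears a phenyl ring, and that ring has a chlorine on the carbon next to the one attached to C8. C2 and C9 each bear two hydrogens on both sides of the arrow. The methyl group stays on C7 and the chlorinated phenyl ring stays on C8 from reactant to product.

Counted from the minimum at the reactant end of the path, the energies are electronic, at B3LYP-D3(BJ)/def2-SVP in the gas phase; how far a bond has come is measured by the share made of its change in Wiberg bond order from end to end of the path. The path computed for this step runs through the chair saddle point. The step has a barrier of 29.0 kcal/mol and a reaction energy of -11.6 kcal/mol. The saddle point in numbers: S6-C9 2.61 Å (bond order 0.28) and O1-C2 1.88 Å (bond order 0.45). There the two forming and breaking bonds have come 40% of their way on the mean; in its class, 205 steps computed alike, the median is 42% and eight of ten lie between 40% and 44%: this step lies at the lower edge of that span, within a point of its end. Of these steps the half with a reaction energy of -11.7 kcal/mol or under has its saddle points at a median of 41%, the other half at 43%: 2 points apart, the more downhill half the less far along, but step by step the tie is weak (a correlation of +0.47 between reaction energy and progress; under +0.50): in this class the two halves do not part clearly; this step is of the less downhill half. Over 167 classes computed alike the classes' saddle points lie at a median of 26% in the most downhill third of the classes, by their median reaction energies (-107.9 kcal/mol to -35.0 kcal/mol), of 39% in the middle third and of 51% in the third at the uphill end (-7.8 kcal/mol to +38.4 kcal/mol); this step's class, at -11.7 kcal/mol, stands in the middle third; for related steps textbooks know this direction, the more downhill the earlier the saddle point, as the Hammond postulate. Of every 100 steps of this step's class 0 have the bond in S6-C9's place further along at the saddle point, 77 the one in O1-C2's place, and in 23 the two are level or no call can be made; in this step O1-C2 is the further along. Eight of ten or more of the steps of this step's class keep within 2 points of its median; allow for as much on a next step of the class.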